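Let us start with what is drawn. The diene `[CH2:9]=[C:3](C)[C:7](=[CH2:4])F` has two methylene ends, C9 and C4. Its inner carbons carry the substituents: a methyl group on C3, a fluorine on C7. The partner `COC[CH:1]=[O:5]` is an aldehyde whose carbonyl carbon C1 bears a methoxymethyl group, with O5 as the carbonyl oxygen. C9-C1 forms and C4-O5 forms, C3-C7 rises to a double bond, C9-C3, C7-C4 and C1-O5 drop to single bonds, and the product `COC[C@@H]1CC(C)=C(F)CO1` is a six-membered ring holding one oxygen. At the saddle point the reacting atoms form a ring of six atoms, in the exo shape.

What would one say with no computer at hand? The forecaster reasoned that the methyl group should help the diene only slightly, and that the fluorine would pull and push at once and so add nothing of use. It thought the aldehyde was weakly activated, since the methoxymethyl group should only pull through the chain. A carbonyl group was expected to be a poor partner for a diene when nothing catalyses the step. For the reaction energy, the forecaster argued that two pi bonds would be traded for two sigma bonds, and that the strength of the carbonyl pi bond should leave less to be won than with an all-carbon partner.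

Now we need a convention: what follows is electronic energy at ωB97M-V/def2-TZVP on geometries from B3LYP-D3(BJ)/def2-SVP in the gas phase wherever nothing else is named, with each barrier counted from the separated molecules. For this saddle point we write on the board a barrier of 26.1 kcal/mol in electronic energy above the separated molecules at ωB97M-V/def2-TZVP//B3LYP-D3(BJ)/def2-SVP in the gas phase. On the height of the climb, the blind forecast of 27.0 kcal/mol for the barrier in electronic energy above the separated molecules at ωB97M-V/def2-TZVP//B3LYP-D3(BJ)/def2-SVP in the gas phase came out 0.9 kcal/mol too high, which counts as a hit. The blind forecast of -20.0 kcal/mol for the reaction energy in electronic energy between the separate, relaxed molecules of the two sides at ωB97M-V/def2-TZVP//B3LYP-D3(BJ)/def2-SVP in the gas phase came out 8.3 kcal/mol too high.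

That same saddle point can be quoted in other kinds of energy. Zero-point energy is the vibrational energy that a molecule keeps even in its lowest state. Here going from electronic energy to electronic energy with zero-point energy at B3LYP-D3(BJ)/def2-SVP in the gas phase raises the barrier, counted from the separated molecules, by 1.4 kcal/mol. Next, going from electronic energy to enthalpy at B3LYP-D3(BJ)/def2-SVP in the gas phase moves the barrier, counted from the separated molecules, by 0.9 kcal/mol, which counts as about the same. The free energy comes next, and the calculation gives a barrier of 39.8 kcal/mol in free energy (harmonic, 1 atm) above the separated molecules at ωB97M-V/def2-TZVP//B3LYP-D3(BJ)/def2-SVP in the gas phase. With the low modes handled after Grimme we get a barrier of 40.7 kcal/mol in free energy (low modes after Grimme, 1 atm) above the separated molecules at ωB97M-V/def2-TZVP//B3LYP-D3(BJ)/def2-SVP in the gas phase. Changing the standard state of that last value leaves us with a barrier of 38.8 kcal/mol in free energy (low modes after Grimme, 1 M) above the separated molecules at ωB97M-V/def2-TZVP//B3LYP-D3(BJ)/def2-SVP in the gas phase.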